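`C[N:5]1[C:3](=[O:6])[C:8](=O)[CH:9]=[C:7]1C=O`

A methyl group sits on N5 and a formyl group on C7, and these two ring atoms are bonded to each other. The reaction as drawn is `C[N:5]1[C:3](=[O:6])[C:8](=O)[CH:9]=[C:7]1C=O>>C/[N:5]=[C:7](\C=O)[CH:9]=[C:8]=O.[C-:3]#[O+:6]`. The step drawn here, read from left to right, is a loss of carbon monoxide from a pyrrole-2,3-dione to an imidoylketene.

What is the reactant? It is a five-membered ring of N5, C3, C8, C9 and C7. C3 bears the carbonyl oxygen O6 and is bonded to the ring nitrogen N5, so that part of the ring is an amide. C8 bears a second carbonyl oxygen, and C3 and C8 are directly bonded, so the two carbonyl groups stand side by side. C9 carries the ring's one hydrogen and is joined to C7 by the ring's carbon-carbon double bond.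

Which atoms leave the ring? C3 and O6 leave as carbon monoxide. C3 must give up both of its ring bonds: N5-C3 breaks and C3-C8 breaks. Those are the two bonds that break, and no bond forms between atoms that were apart. The ring opens, and the chain that remains runs from N5 through C7 and C9 to C8.

What becomes of the bonds in that chain? N5-C7 rises to a double bond, and the nitrogen with its methyl group is now an imine nitrogen. C8-C9 rises to a double bond, and C8 with its oxygen is now the central carbon of a ketene. C9-C7 drops to a single bond. C3-O6, a double bond in the reactant, is drawn as a triple bond in carbon monoxide, with a formal negative charge on C3 and a formal positive charge on O6. C7 keeps the formyl group and C9 its hydrogen.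

The geometries come from B3LYP-D3(BJ)/def2-SVP; the barriers, electronic energies in the gas phase, count from the reactant at its lowest located minimum. This step's barrier reads 45.4 kcal/mol at B3LYP-D3(BJ)/def2-SVP and 41.1 kcal/mol at B3LYP-D3(BJ)/def2-TZVP, a move by -4.3 kcal/mol. The 176 steps of its class computed alike show -5.0 kcal/mol in the median for that change, eight of ten between -5.6 kcal/mol and -4.4 kcal/mol: this step lies over the upper end of that span. The barrier at B3LYP-D3(BJ)/def2-SVP with the class's median added came within 0.6 kcal/mol of the barrier at B3LYP-D3(BJ)/def2-TZVP in eight of ten or more of these steps: allow for as much on a next step of the class. This step's own sum, 40.4 kcal/mol, misses its barrier at B3LYP-D3(BJ)/def2-TZVP by 0.7 kcal/mol: more than the allowance; without the median added the miss is 4.3 kcal/mol; this step is itself among the 176 steps counted.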